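A: Begin with what the forecaster could see. It had the two drawn structures, the list of changing bonds, the level and the medium. It had no energy, no distance and no frequency from the calculation.

B: And the structures themselves?

A: The reactant is `C=C(/[CH:2]=[CH:1]\O)[N:6](C)N`, an open chain with a hydroxyl group on C1 and a nitrogen, N6, that carries a methyl group and an amino group. The product is `C=C1[CH-][C@@H](O)[N@+]1(C)N`. With labels the step reads `C=C(/[CH:2]=[CH:1]\O)[N:6](C)N>>C=C1[CH-:2][C@@H:1](O)[N@+:6]1(C)N`.

B: So N6-C1 forms, and the ring that closes has four atoms. In the drawing N6 ends with a positive formal charge and C2 with a negative one.

A: Yes. As drawn, C1-C2 drops to a single bond. Nothing is broken.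

B: How did the forecaster reason from there?

A: The forecaster reasoned that a small ring with separated charges would find scant support in the gas phase. It reasoned that bending the chain would cost the conjugation before the new bond could pay anything back. From these costs it expected a large climb.

B: And the look of the saddle point?

A: The forecaster thought the product would lie high above the reactant, so the transition state should look like the product. It expected the ring to be almost closed there, with the new bond only somewhat longer than an ordinary single bond between these atoms.

B: Then the geometry. Where does the nitrogen stand at the saddle point?

A: The calculation gives an N6-C1 distance of 1.98 Å at the transition state, and beside it an N6-C1 distance of 1.62 Å at the product end of the path. The mode along the path has a single imaginary frequency of 512i cm-1.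

B: How far along is the bonding?

A: A convention comes with that: bond orders are Wiberg bond orders in the IAO basis and charges are IAO charges, at B3LYP-D3(BJ)/def2-SVP. The calculation gives a bond order of 0.45 for N6-C1 at the transition state and a bond order of 1.23 for C1-C2. By that count, N6-C1 has covered 59% of the way to its product bond order. As for the course of events, along the path the bonds change in one stage.

B: Do the charges move?

A: For the carbon the calculation gives a charge of 0.09 e on C1 at the reactant end of the path and a charge of 0.23 e on C1 at the transition state. For the nitrogen it gives a charge of -0.13 e on N6 at the reactant end of the path and a charge of -0.01 e on N6 at the transition state.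

B: Now the energies. By what convention?

A: Here it is: unless something else is named, an energy here is an electronic energy at ωB97M-V/def2-TZVP on geometries from B3LYP-D3(BJ)/def2-SVP in the gas phase, and a barrier is counted from the minimum at the reactant end of the path. According to the calculation, the same saddle point gives a barrier in electronic energy above the minimum at the reactant end of the path in the gas phase of 60.6 kcal/mol at B3LYP-D3(BJ)/def2-SVP, 60.7 kcal/mol at M06-2X/def2-TZVP and 59.0 kcal/mol at ωB97M-V/def2-TZVP.

B: And the product end?

A: The calculation gives a reaction energy of 46.3 kcal/mol in electronic energy between the minima at the two ends of the path at ωB97M-V/def2-TZVP//B3LYP-D3(BJ)/def2-SVP in the gas phase.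

B: Take the items one at a time. The new bond?

A: On the N6-C1 distance: the blind forecast of 1.80 Å for N6-C1 at the transition state came out 0.18 Å too short.

B: The place of the saddle point on the path?

A: On that item: the blind forecast that the transition state would be late does not hold: the saddle point is central.

B: And the height?

A: On the barrier: the blind forecast of 42.0 kcal/mol for the barrier in electronic energy above the minimum at the reactant end of the path at ωB97M-V/def2-TZVP//B3LYP-D3(BJ)/def2-SVP in the gas phase came out 17.0 kcal/mol too low.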